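Here is the compound, as drawn: `O[C:11]([c:2]1[c:5](-[c:13]2[cH:1]ccc[c:7]2[C:4]([NH:10]c2ccc3ccccc3c2)=[O:12])[cH:6]cc[cH:9]1)=[O:14]`

Start at the far end, at the naphthalene. One of its ring carbons carries the amide nitrogen with H10, and that nitrogen joins the carbonyl carbon C4, which holds O12. C4 sits on C7 of a benzene ring. The next ring carbon along is C13, and from there the C13-C5 bond leads to another benzene ring. On that ring, C2 stands beside C5 and carries C11, the carboxylic acid carbon with O14 and its hydroxyl group.

No bond forms or breaks: this is a turn about the single bond between two aromatic rings, through the point where they lie in one plane. Next to the axis, C7 bears an acyl carbon, C1 bears a hydrogen, C2 bears an acyl carbon and C6 bears a hydrogen. Going through the plane brings C7 past C6 and C1 past C2. The other way through the plane, with C7 facing C2, was not computed.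

The drawing leaves some things open. How far are the rings turned from one another along the way? Which atoms come nearest at the top? Does H10 stay near O14? Do the side groups stay still? What does the passage cost, and where does it end?

At the outset the twist of one ring against the other is about 70°, at the top 1°, at the finish about 65°. The dihedral angle C7-C13-C5-C2 measures 180° at the top. The angle C13-C5-C2 moves from 123° through 124° at the top to 123°. Take the C7 side: the nearest approach on that side is C4···H6 at 2.12 Å. Now the C1 side: at the top H1···C11 is down to 2.12 Å. H10···O14 reads 6.0 Å at the top, against 2.1 Å at the outset and 7.5 Å at the finish. The motion takes a turn about C11-C2 with it. The group joined through C7-C4 turns along with it.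

The medium is the gas phase, the energy electronic, the zero the starting minimum; a free energy is named as such. In place of DFT stands OrbMol v2, a neural network potential whose teacher was ωB97M-V/def2-TZVPD; only one starting conformer was followed.

The passage takes a climb of 19.4 kcal/mol in electronic energy to the saddle point. The same step costs 19.8 kcal/mol as a free energy of activation (298 K, low modes after Grimme). The final form then faces a barrier of 13.3 kcal/mol in electronic energy for the way back. Counted from the start, the final form is 6.1 kcal/mol higher in electronic energy. The free energy of the step comes to 5.3 kcal/mol.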